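`C[C:2]1(C)[C:9](=O)[O:8][C@@H:5]1c1ccncc1>>C[C:2](C)=[CH:5]c1ccncc1.O=[C:9]=[O:8]`

`C[C:2]1(C)[C:9](=O)[O:8][C@H:5]1C(F)(F)F>>C[C:2](C)=[CH:5]C(F)(F)F.O=[C:9]=[O:8]`

One class holds both reactions shown: taken from left to right as drawn, either one is a loss of carbon dioxide from a beta-lactone ([2+2] cycloreversion to an alkene).

Common to the 4-pyridyl member and the trifluoromethyl member is the four-membered ring of the single molecule on the left-hand side. Its ring atoms run C2, C9, O8, C5: C2 carries two methyl groups, C9 is the carbonyl carbon, and O8 is the ring oxygen between C9 and C5. The right-hand side of each reaction consists of two separate molecules, an alkene and carbon dioxide. The alkene contains C2 and C5; the carbon dioxide contains C9, O8 and the carbonyl oxygen. In both reactions C2-C9 breaks and C5-O8 breaks, and the ring is gone. C2-C5 rises to a double bond, the alkene bond, and O8-C9 rises to a double bond in carbon dioxide. The one group that is changed stands on C5: the 4-pyridyl member has a pyridine ring joined through the carbon opposite its nitrogen, and the trifluoromethyl member has a trifluoromethyl group joined through its carbon. On the left-hand side this group sits on the ring atom C5, and on the right-hand side on the alkene carbon C5: on both sides, directly on an atom whose bonds change.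

The four reaction energies are electronic energies, computed for the gas phase; right-hand side less left-hand side, taken between the separate, relaxed molecules of the two sides: that is either member's reaction energy; reactants and products keep the structures optimised at B3LYP-D3(BJ)/def2-SVP, at whichever level their energy is computed; two reaction energies within 1.0 kcal/mol of each other are too close to call; otherwise the more negative one is named as the lower.

For the reaction energy at M06-2X/def2-TZVP the calculation returns -11.6 kcal/mol for the 4-pyridyl member and -13.6 kcal/mol for the trifluoromethyl member: a difference of 2.0 kcal/mol, and the trifluoromethyl member lies lower.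

At ωB97M-V/def2-TZVP, -9.4 kcal/mol is computed as the reaction energy of the 4-pyridyl member, -12.1 kcal/mol as that of the trifluoromethyl member: the trifluoromethyl member is lower in reaction energy by 2.7 kcal/mol.

The difference, the trifluoromethyl member's reaction energy less the 4-pyridyl member's, is what a formal exchange would cost or give: the trifluoromethyl member's reaction forwards together with the 4-pyridyl member's backwards.

The shifts from M06-2X/def2-TZVP to ωB97M-V/def2-TZVP are +2.2 kcal/mol (the 4-pyridyl member) and +1.5 kcal/mol (the trifluoromethyl member); with its sign, the difference is -2.0 kcal/mol before and -2.7 kcal/mol after the change, 0.7 kcal/mol apart.

From 106 reactions of this class 196 pairs were formed and counted: by size, reaction energies shift by 1.7 kcal/mol in the median and differences change by 0.3 kcal/mol; eight in ten differences change by no more than 0.5 kcal/mol; ranking is possible at M06-2X/def2-TZVP for 140 pairs: at ωB97M-V/def2-TZVP the ranking comes out the same in 137, opposite in none, too close to call in 3; that count includes this pair.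

For a pair of the class that was not counted, estimate the difference at ωB97M-V/def2-TZVP by the one at M06-2X/def2-TZVP; eight times out of ten the two lie within 0.5 kcal/mol; in 137 of the 140 ranked pairs the lower member stays the same; one reaction energy alone shifts by 1.7 kcal/mol in the median, at least double the 0.3 kcal/mol of a difference; what is measured is the change of level, not the error of either level.

This pair: a change of 0.7 kcal/mol in the difference, outside the 0.5 kcal/mol that covers eight pairs in ten; the ranking is the same both times: the trifluoromethyl member lies lower at M06-2X/def2-TZVP and at ωB97M-V/def2-TZVP.

How often such an estimate holds was counted on some computed cases of the class; for further cases it may hold less often.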